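Bonds to track in `C[S@@+:4]([CH-:2]c1ccoc1)[CH:1]1CCC[CH2:9]1>>C[S:4][CH2:2]c1ccoc1.C1C[CH:1]=[CH:9]C1`: H9-C2 forms, H9-C9 breaks, C1-S4 breaks. Reading the left side: S4 carries the formal plus charge and holds a methyl group, the ring carbon C1 and the carbanion carbon C2, which bears the formal minus charge and the furan ring. C9 is a ring neighbour of C1 in the cyclopentane and holds H9. On the right side, the former H9 is bonded to C2, S4 is bonded to C2 and the methyl group alone, both products are neutral, and C9-C1 rises to a double bond in the five-membered ring.

The step drawn here, read from left to right, is an alpha',beta elimination of a free sulfonium ylide over five centres, the ylide carbon taking the beta hydrogen, giving an alkene and a sulfide.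

Open points for later me: how high is the saddle point of this step, and which number counts as "the barrier" once the kind of energy changes? Which way does each change of kind move it, and by how much? And where does the step end, relative to the reactant?

Convention before any number: unless the sentence names something else, read every energy as electronic energy at ωB97M-V/def2-TZVP on geometries from B3LYP-D3(BJ)/def2-SVP in the gas phase and every barrier as measured from the reactant at its lowest located minimum.

Bare electronic energy comes first: the calculation gives the step a barrier of 21.3 kcal/mol in electronic energy above the reactant at its lowest located minimum at ωB97M-V/def2-TZVP//B3LYP-D3(BJ)/def2-SVP in the gas phase. Zero-point energy is the next term, and the same saddle point then stands at a barrier of 18.7 kcal/mol in electronic energy with zero-point energy above the reactant at its lowest located minimum at ωB97M-V/def2-TZVP//B3LYP-D3(BJ)/def2-SVP in the gas phase. Moving on to enthalpy, the step shows a barrier of 18.4 kcal/mol in enthalpy above the reactant at its lowest located minimum at ωB97M-V/def2-TZVP//B3LYP-D3(BJ)/def2-SVP in the gas phase.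

The free energy of activation is the difference in Gibbs free energy between the transition state and the reactant, at a given temperature and standard state. With harmonic modes, the saddle point carries a barrier of 19.4 kcal/mol in free energy (harmonic, 1 atm) above the reactant at its lowest located minimum at ωB97M-V/def2-TZVP//B3LYP-D3(BJ)/def2-SVP in the gas phase. Swapping the treatment of the low modes gives a barrier of 19.0 kcal/mol in free energy (low modes after Grimme, 1 atm) above the reactant at its lowest located minimum at ωB97M-V/def2-TZVP//B3LYP-D3(BJ)/def2-SVP in the gas phase. Changing the standard state on the harmonic route brings a barrier of 19.4 kcal/mol in free energy (harmonic, 1 M) above the reactant at its lowest located minimum at ωB97M-V/def2-TZVP//B3LYP-D3(BJ)/def2-SVP in the gas phase. The same change on the low-mode route brings a barrier of 19.0 kcal/mol in free energy (low modes after Grimme, 1 M) above the reactant at its lowest located minimum at ωB97M-V/def2-TZVP//B3LYP-D3(BJ)/def2-SVP in the gas phase.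

Last, where the step leads: from `C[S@@+]([CH-]c1ccoc1)C1CCCC1` to the sulfide `CSCc1ccoc1` and the alkene `C1=CCCC1`. The step has a -30.1 kcal/mol reaction energy in electronic energy between the minima at the two ends of the path at ωB97M-V/def2-TZVP//B3LYP-D3(BJ)/def2-SVP in the gas phase. The step also has a -31.9 kcal/mol reaction energy in electronic energy between the minima at the two ends of the path at B3LYP-D3(BJ)/def2-SVP in the gas phase.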